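Notes to self on azide meeting a ketone with two vinyl arms. The nucleophile side is `[N-]=[N+:7]=[N-:3]`: three nitrogens in a row, N7 in the centre with a formal plus charge, N3 at one end with a formal minus charge. The other partner is `C=C[C:9]([CH:1]=[CH2:8])=[O:5]`. Its carbonyl carbon C9 carries O5 and two vinyl groups. C1 is the vinyl carbon bonded directly to C9, and C8 is the terminal methylene of that same arm. The second vinyl group is a bystander on C9 on both sides of the arrow.

The full step as drawn: `[N-]=[N+:7]=[N-:3].C=C[C:9]([CH:1]=[CH2:8])=[O:5]>>C=C/[C:9](=[CH:1]\[CH2:8][N:3]=[N+:7]=[N-])[O-:5]`

One bond forms, N3-C8. In the drawing, C8-C1 drops to a single bond, C1-C9 rises to a double bond and C9-O5 drops to a single bond, which leaves the formal minus charge on O5.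

The step drawn here, read from left to right, is a conjugate addition to an unsaturated carbonyl compound.

The forecaster reasoned that azide was a soft nucleophile of moderate strength, with its charge spread over two terminal nitrogens. It reasoned that C8 would be only moderately electrophilic, with no further electron-withdrawing group on it. The forecaster thought the polar medium would stabilise the anion well and solvate the more diffuse transition state a bit less. That should raise the barrier somewhat. The forecaster concluded that a real barrier would stand in the way.

For the energy of the step, the forecaster reasoned that a nitrogen-carbon sigma bond would form at the expense of a carbon-carbon pi bond. It argued that azide's quality as a leaving group signalled a comparatively weak new bond. The remaining vinyl group was expected to help through cross-conjugation, but the forecaster thought the loss of azide's own delocalization would largely offset that help. The forecaster concluded that the reaction would run modestly downhill.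

Now the numbers. Here the level is ωB97M-V/def2-TZVP//B3LYP-D3(BJ)/ma-def2-SVP (with p functions on hydrogen) in a conductor-like polarizable continuum model of dimethyl sulfoxide, energies are told in electronic energy and a barrier is measured from the separated molecules, save where something else is named; the geometries were optimised in that medium too.

The calculation puts the climb at a barrier of 8.4 kcal/mol in electronic energy above the separated molecules at ωB97M-V/def2-TZVP//B3LYP-D3(BJ)/ma-def2-SVP (with p functions on hydrogen) in a conductor-like polarizable continuum model of dimethyl sulfoxide.

The blind forecast of 14.0 kcal/mol for the barrier in electronic energy above the separated molecules at ωB97M-V/def2-TZVP//B3LYP-D3(BJ)/ma-def2-SVP (with p functions on hydrogen) in a conductor-like polarizable continuum model of dimethyl sulfoxide was 5.6 kcal/mol too high.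

Bare electronic energy is only the starting point, so next I go through the other kinds of energy. Zero-point energy is the vibrational energy that a molecule keeps even in its lowest state. With that term included, the step shows a barrier of 9.3 kcal/mol in electronic energy with zero-point energy above the separated molecules at ωB97M-V/def2-TZVP//B3LYP-D3(BJ)/ma-def2-SVP (with p functions on hydrogen) in a conductor-like polarizable continuum model of dimethyl sulfoxide. Enthalpy then brings a barrier of 8.7 kcal/mol in enthalpy above the separated molecules at ωB97M-V/def2-TZVP//B3LYP-D3(BJ)/ma-def2-SVP (with p functions on hydrogen) in a conductor-like polarizable continuum model of dimethyl sulfoxide. The harmonic treatment of free energy comes to a barrier of 19.0 kcal/mol in free energy (harmonic, 1 atm) above the separated molecules at ωB97M-V/def2-TZVP//B3LYP-D3(BJ)/ma-def2-SVP (with p functions on hydrogen) in a conductor-like polarizable continuum model of dimethyl sulfoxide. Handling the low modes after Grimme brings a barrier of 19.6 kcal/mol in free energy (low modes after Grimme, 1 atm) above the separated molecules at ωB97M-V/def2-TZVP//B3LYP-D3(BJ)/ma-def2-SVP (with p functions on hydrogen) in a conductor-like polarizable continuum model of dimethyl sulfoxide. Switching the standard state gives a barrier of 17.1 kcal/mol in free energy (harmonic, 1 M) above the separated molecules at ωB97M-V/def2-TZVP//B3LYP-D3(BJ)/ma-def2-SVP (with p functions on hydrogen) in a conductor-like polarizable continuum model of dimethyl sulfoxide. That standard state with the Grimme treatment gives a barrier of 17.7 kcal/mol in free energy (low modes after Grimme, 1 M) above the separated molecules at ωB97M-V/def2-TZVP//B3LYP-D3(BJ)/ma-def2-SVP (with p functions on hydrogen) in a conductor-like polarizable continuum model of dimethyl sulfoxide.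

Next, the same structures under other functionals and basis sets. Level after level on the same structures (the saddle point and the minima on both sides, from B3LYP-D3(BJ)/ma-def2-SVP (with p functions on hydrogen)), the barrier in electronic energy above the separated molecules in a conductor-like polarizable continuum model of dimethyl sulfoxide reads 7.5 kcal/mol at B3LYP-D3(BJ)/ma-def2-SVP (with p functions on hydrogen), 8.4 kcal/mol at B3LYP-D3(BJ)/def2-TZVP, 7.2 kcal/mol at M06-2X/def2-TZVP, 4.8 kcal/mol at PBE0-D3(BJ)/def2-TZVP and 8.4 kcal/mol at ωB97M-V/def2-TZVP.

The medium is the last thing to vary on this step. Going from the gas phase to a conductor-like polarizable continuum model of dichloromethane at B3LYP-D3(BJ)/ma-def2-SVP (with p functions on hydrogen), both on the geometries optimised in a conductor-like polarizable continuum model of dimethyl sulfoxide, in electronic energy, raises the barrier, counted from the separated molecules, by 14.4 kcal/mol. Going from the gas phase to a conductor-like polarizable continuum model of dimethyl sulfoxide at B3LYP-D3(BJ)/ma-def2-SVP (with p functions on hydrogen), both on the geometries optimised in a conductor-like polarizable continuum model of dimethyl sulfoxide, in electronic energy, raises the barrier, counted from the separated molecules, by 15.7 kcal/mol. Going from the gas phase to a conductor-like polarizable continuum model of water at B3LYP-D3(BJ)/ma-def2-SVP (with p functions on hydrogen), both on the geometries optimised in a conductor-like polarizable continuum model of dimethyl sulfoxide, in electronic energy, raises the barrier, counted from the separated molecules, by 15.9 kcal/mol.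

Last, where the step leads. The path ends at a reaction energy of 9.4 kcal/mol in electronic energy between the minima at the two ends of the path at ωB97M-V/def2-TZVP//B3LYP-D3(BJ)/ma-def2-SVP (with p functions on hydrogen) in a conductor-like polarizable continuum model of dimethyl sulfoxide. The same span comes to a reaction energy of 9.2 kcal/mol in electronic energy between the minima at the two ends of the path at B3LYP-D3(BJ)/ma-def2-SVP (with p functions on hydrogen) in a conductor-like polarizable continuum model of dimethyl sulfoxide. The two sides differ by a reaction energy of 5.9 kcal/mol in electronic energy between the separate, relaxed molecules of the two sides at ωB97M-V/def2-TZVP//B3LYP-D3(BJ)/ma-def2-SVP (with p functions on hydrogen) in a conductor-like polarizable continuum model of dimethyl sulfoxide.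

The blind forecast of -5.0 kcal/mol for the reaction energy in electronic energy between the separate, relaxed molecules of the two sides at ωB97M-V/def2-TZVP//B3LYP-D3(BJ)/ma-def2-SVP (with p functions on hydrogen) in a conductor-like polarizable continuum model of dimethyl sulfoxide was 10.9 kcal/mol too low.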